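Two bonds have to be made in `[CH2:1]=[N+:6]=[N-:7].O=S(=O)(c1ccc(Cl)cc1)[C:9]#[N:4]>>O=S(=O)(c1ccc(Cl)cc1)[C:9]1=[N:4][N:7]=[N:6][CH2:1]1`: C1-C9 and N7-N4.

As drawn, from left to right, this step is a 1,3-dipolar cycloaddition of a diazo compound to a cyano group.

On the left stand two separate molecules. One is diazomethane, a chain of three heavy atoms: the methylene carbon C1 at one end, the central nitrogen N6 with a formal plus charge, and the terminal nitrogen N7 with a formal minus charge. The other is a sulfonyl cyanide, whose cyano group is the triple bond C9-N4, with C9 as its carbon and N4 as its nitrogen. On the right stands one molecule, a five-membered ring of two carbons and three nitrogens, running C9, N4, N7, N6, C1 and back to C9. The new bond C1-C9 joins the methylene carbon to the cyano carbon, and the new bond N7-N4 joins the terminal nitrogen to the cyano nitrogen. No atom leaves, and what is lost as drawn is multiple bonding. C1-N6 drops to a single bond from the double bond of the diazo group. C9-N4 drops to a double bond from the triple bond of the cyano group. The formal charges on N6 and N7 are absent from the product as drawn. C1 carries two hydrogens and stands in the ring as a methylene carbon. C9 carries the sulfonyl group, a sulfur with two oxygens and a para-chlorophenyl ring.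

Both reaction energies are differences between the separate, relaxed molecules of the two sides, product side less reactant side; throughout this class two molecules become one; a single level serves throughout, B3LYP-D3(BJ)/def2-SVP in the gas phase, for geometries and harmonic frequencies too. For this step the calculation gives a reaction energy of -22.1 kcal/mol in electronic energy and of -17.9 kcal/mol with zero-point energy: its correction is +4.2 kcal/mol. The correction is a change in zero-point energy, the energy that every vibration keeps even at absolute zero: one molecule made from two has more vibrations than the two had together. Over all 22,029 computed steps in which two molecules become one, whatever their class, none larger than 28 non-hydrogen atoms, around a median of +4.5 kcal/mol, four in five of the corrections lie from +3.4 kcal/mol to +5.6 kcal/mol; where no class is known, add 4.5 kcal/mol to the electronic reaction energy and keep a margin of 1.1 kcal/mol. That margin comes from the classes counted, most of them cycloadditions, and holds less often outside them. Counting this class alone, 63 steps give a median correction of +4.0 kcal/mol, four in five between +3.2 kcal/mol and +4.6 kcal/mol; this step's own correction lies inside that range. To estimate the reaction energy with zero-point energy of a further step of this class, add 4.0 kcal/mol to its electronic reaction energy and allow 0.8 kcal/mol, as far as that range reaches from the median; a margin here is on the correction alone, not on the reaction energy's own accuracy. This step by the coarser rule: -17.6 kcal/mol, against -17.9 kcal/mol from the calculation, a gap of 0.3 kcal/mol, inside that rule's margin of 1.1 kcal/mol. By the class's median, -22.1 kcal/mol plus 4.0 kcal/mol, the estimate for this step is -18.1 kcal/mol: a gap of 0.2 kcal/mol to the computed -17.9 kcal/mol, inside the class's margin of 0.8 kcal/mol; the nearer estimate is the class's.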